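The starting structures show at once where the substituents stand. The nitrile imine `[CH:8]#[N+:3][NH-:9]` has a hydrogen on its terminal carbon C8 and a hydrogen on its terminal nitrogen N9, with N3 between them. The alkyne `N#Cc1cccc([C:6]#[CH:5])c1` has a hydrogen on C5, while C6 carries a benzene ring with a cyano group in the meta position.

Each end of the nitrile imine can bond to either alkyne carbon, and this gives a fork. Two bonds form on each route. In `[CH:8]#[N+:3][NH-:9].N#Cc1cccc([C:6]#[CH:5])c1>>N#Cc1cccc(-[c:6]2[nH:9][n:3][cH:8][cH:5]2)c1` the new bonds are C8-C5 and N9-C6, and C6 with its aryl ring ends up beside N9 in `N#Cc1cccc(-c2ccn[nH]2)c1`; this route is called substituted carbon at nitrogen. In `[CH:8]#[N+:3][NH-:9].N#Cc1cccc([C:6]#[CH:5])c1>>N#Cc1cccc(-[c:6]2[cH:8][n:3][nH:9][cH:5]2)c1` the new bonds are C8-C6 and N9-C5, and C6 ends up beside C8 in `N#Cc1cccc(-[c:6]2[cH:8][n:3][nH:9][cH:5]2)c1`; this route is called substituted carbon at carbon. Each product holds a five-membered ring, with N3 and N9 bonded to each other.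

The forecaster reasoned that the choice between the routes would come down to orbital matching. It expected the largest lobe of the highest occupied orbital of the nitrile imine to lie on C8. It expected the lowest unoccupied orbital of the alkyne to be polarized toward C5 because the aryl ring on C6 would draw density onto itself. The forecaster thought that the best overlap would join C8 with C5 and N9 with C6. The forecaster expected that the substituted carbon at nitrogen path would have the lower barrier. The forecaster judged that the meta cyano group would not strongly amplify the polarization, and it judged that the bare hydrogens on the dipole termini would keep the separation between the barriers within bounds.

Unless something else is named, barriers are counted from the separated molecules and given in electronic energy, in the gas phase, at ωB97M-V/def2-TZVP//B3LYP-D3(BJ)/def2-SVP. The blind forecast that the substituted carbon at nitrogen path would have the lower barrier holds: the barrier in electronic energy above the separated molecules at ωB97M-V/def2-TZVP//B3LYP-D3(BJ)/def2-SVP in the gas phase on the substituted carbon at nitrogen path, 7.8 kcal/mol, is lower than that on the substituted carbon at carbon path, 8.9 kcal/mol. As for the size of the separation, the blind forecast of 2.5 kcal/mol for the gap by which the substituted carbon at nitrogen path would lie below the other, both barriers taken in electronic energy above the separated molecules at ωB97M-V/def2-TZVP//B3LYP-D3(BJ)/def2-SVP in the gas phase, came out 1.4 kcal/mol too large, which counts as a hit. In the calculation, the substituted carbon at nitrogen path is favoured over the substituted carbon at carbon path, of the paths computed, and the barrier in electronic energy above the separated molecules at ωB97M-V/def2-TZVP//B3LYP-D3(BJ)/def2-SVP in the gas phase of the substituted carbon at nitrogen path lies 1.1 kcal/mol below that of the substituted carbon at carbon path.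

What do the two saddle points look like? By bond order is meant the Wiberg bond order in the IAO basis, by charge the IAO charge, at B3LYP-D3(BJ)/def2-SVP. The reacting atoms form a ring of five atoms at each transition state, and the transition state is early in both paths. How far have the new bonds come? C8-C5 stands at 18% of its change in bond order at the transition state of the substituted carbon at nitrogen path, and N9-C6 stands at 13% of its change in bond order. The rival route has its own pair of values: C8-C6 stands at 17% of its change in bond order at the transition state of the substituted carbon at carbon path, and N9-C5 stands at 17% of its change in bond order. N9-C5 and C8-C6 are about equally far along at the transition state of the substituted carbon at carbon path.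

The atoms of the nitrile imine come first among the charges: the two paths are about the same in the charge on C8 and the charge on N9, all at the transition state. The alkyne carbons remain to be compared. The route joining C5 to C8 shows a charge of -0.22 e on C5 at the transition state of the substituted carbon at nitrogen path and a charge of -0.03 e on C6. The route joining C6 to C8 shows a charge of -0.19 e on C5 at the transition state of the substituted carbon at carbon path and a charge of -0.07 e on C6.

The two products are isomers that differ in where the aryl ring stands on the new ring. For the overall change, the reaction energy in electronic energy between the separate, relaxed molecules of the two sides at ωB97M-V/def2-TZVP//B3LYP-D3(BJ)/def2-SVP in the gas phase on the substituted carbon at carbon path, -111.4 kcal/mol, and that on the substituted carbon at nitrogen path, -111.4 kcal/mol, are about the same. The comparison of the barriers can also be made a second way: the barrier in electronic energy above the separated molecules at B3LYP-D3(BJ)/def2-SVP in the gas phase on the substituted carbon at nitrogen path, 4.5 kcal/mol, is lower than that on the substituted carbon at carbon path, 6.2 kcal/mol.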